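Two bonds have to form and two have to break in `C[Se:3]CC#N.C[C:5](=[O:9])[O:2][OH:8]>>C[Se@@:3](CC#N)=[O:8].C[C:5]([OH:9])=[O:2]`: Se3-O8 and H8-O9 are the new ones, and O8-H8 and O8-O2 are the ones lost. As drawn, from left to right, this step is an oxidation of a selenide to the selenoxide by a peracid. Now I read the atoms. Se3 carries a methyl group and an arm that ends in the cyano group. On the other side, O8 is the oxygen that holds H8, and O2 is the oxygen bonded to C5. As drawn, Se3 ends up double-bonded to O8, and H8 ends up on O9. In the acid part, O2-C5 rises to a double bond and C5-O9 drops to a single bond. One saddle point connects the two sides.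

I take the saddle point and the minima on both sides as optimised at B3LYP-D3(BJ)/def2-SVP. Every other level here is a single point on those structures. Two questions are open. How high is the barrier at the level of the optimisation? And how far does that number differ from level to level?

Barriers are counted from the separated molecules; unless something else is named they are given in electronic energy, in the gas phase, at B3LYP-D3(BJ)/def2-SVP. The calculation gives a 4.5 kcal/mol barrier in electronic energy above the separated molecules at B3LYP-D3(BJ)/def2-SVP in the gas phase. For the whole step I note a reaction energy of -23.8 kcal/mol in electronic energy between the separate, relaxed molecules of the two sides at B3LYP-D3(BJ)/def2-SVP in the gas phase.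

Now the single points, one level after another. I begin with a 7.6 kcal/mol barrier in electronic energy above the separated molecules at B3LYP/6-31G(d)//B3LYP-D3(BJ)/def2-SVP in the gas phase. Set against B3LYP-D3(BJ)/def2-SVP, B3LYP/6-31G(d)//B3LYP-D3(BJ)/def2-SVP raises the barrier, counted from the separated molecules, by 3.1 kcal/mol, both in electronic energy in the gas phase. The same calculation has a reaction energy of -21.9 kcal/mol in electronic energy between the separate, relaxed molecules of the two sides at B3LYP/6-31G(d)//B3LYP-D3(BJ)/def2-SVP in the gas phase.

Next I keep that basis set and change the functional. Here I find an 18.8 kcal/mol barrier in electronic energy above the separated molecules at M06-2X/6-31G(d)//B3LYP-D3(BJ)/def2-SVP in the gas phase. Set against B3LYP-D3(BJ)/def2-SVP, M06-2X/6-31G(d)//B3LYP-D3(BJ)/def2-SVP raises the barrier, counted from the separated molecules, by 14.3 kcal/mol, both in electronic energy in the gas phase. For the two sides I write down a reaction energy of -19.9 kcal/mol in electronic energy between the separate, relaxed molecules of the two sides at M06-2X/6-31G(d)//B3LYP-D3(BJ)/def2-SVP in the gas phase.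

Then I keep that functional and change the basis set. This single point yields an 18.5 kcal/mol barrier in electronic energy above the separated molecules at M06-2X/def2-TZVP//B3LYP-D3(BJ)/def2-SVP in the gas phase. Set against B3LYP-D3(BJ)/def2-SVP, M06-2X/def2-TZVP//B3LYP-D3(BJ)/def2-SVP raises the barrier, counted from the separated molecules, by 14.0 kcal/mol, both in electronic energy in the gas phase. Its energy for the whole step is a reaction energy of -29.5 kcal/mol in electronic energy between the separate, relaxed molecules of the two sides at M06-2X/def2-TZVP//B3LYP-D3(BJ)/def2-SVP in the gas phase.

One level remains on my list. It comes out with an 8.2 kcal/mol barrier in electronic energy above the separated molecules at PBE0-D3(BJ)/def2-SVP//B3LYP-D3(BJ)/def2-SVP in the gas phase. Set against B3LYP-D3(BJ)/def2-SVP, PBE0-D3(BJ)/def2-SVP//B3LYP-D3(BJ)/def2-SVP raises the barrier, counted from the separated molecules, by 3.7 kcal/mol, both in electronic energy in the gas phase. I close the list with a reaction energy of -23.6 kcal/mol in electronic energy between the separate, relaxed molecules of the two sides at PBE0-D3(BJ)/def2-SVP//B3LYP-D3(BJ)/def2-SVP in the gas phase. M06-2X/def2-TZVP puts the barriers of this class too high, and here B3LYP-D3(BJ)/def2-SVP happens to be the better guide: in the gas phase it gives this step an electronic barrier of 4.5 kcal/mol above the separated molecules.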